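The forecaster could see two drawn structures, the list of bonds that change and the method to be used. It could see no energy, no length and no charge from the calculation. The whole step reads `[NH:3]=[CH2:4].C[C:7](=O)[OH:5]>>C[C:7](=O)[NH:3][CH2:4][OH:5]`, and partner A is `C[C:7](=O)[OH:5]`, which bears O5 and C7, and partner B is `[CH2:4]=[NH:3]`, which bears N3 and C4. From the drawings alone the bookkeeping is plain. N3-C7 forms, C4-O5 forms, C7-O5 breaks, and both hydrogens stay on the atoms that carry them at the start. The four atoms N3, C4, O5 and C7 close a ring of four atoms at the transition state.

The forecaster reasoned that so tight a ring would give the incoming and the departing group poor overlap. It expected the acyl carbon to pass through a partly tetrahedral arrangement while its bond to the hydroxyl oxygen stretches. The carbonyl oxygen was thought to take up some negative charge as the nitrogen adds, which should keep the cost from becoming extreme. Handing the hydroxyl oxygen to an imine carbon without any activation would still be expensive in the forecaster's view, so a high barrier was expected. On geometry, the forecaster thought that the breaking bond should be stretched but still present. The new bond from oxygen to the imine carbon should still be long, since the forecaster mistakenly judged that carbon the poorest electrophile in the ring, though it is a better one than N3 or O5 and probably better than the acid's C7. With one bond on its way out and another still on its way in, the saddle point was expected to sit midway along the path.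

Now to the optimised saddle point, beginning with the bond that has to go. On the acid side the calculation starts from C7-O5 at 1.35 Å at the reactant end of the path and arrives at C7-O5 at 1.74 Å at the transition state. The forecast of 1.75 Å for C7-O5 was 0.01 Å too long, which counts as a hit. The next contact to look at is the one between the hydroxyl oxygen and the imine carbon, for which the computed structure has C4-O5 at 1.99 Å. On this distance, the forecast of 1.95 Å for C4-O5 was 0.04 Å too short, which counts as a hit.

How far have the bonds come at that point? A word on terms: by bond order is meant the Wiberg bond order in the IAO basis, by charge the IAO charge, at B3LYP-D3(BJ)/def2-SVP. In those terms C7-O5 has covered 51% of the way to its product bond order at the transition state, and C4-O5 has covered 35% of the way to its product bond order. Over the whole ring, the three forming and breaking bonds have made 44% of their change in bond order on average. As to where the saddle point lies on the path, the blind forecast that the transition state would be central holds: the transition state is central.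

That leaves the cost. For the energies, what follows is electronic energy at ωB97M-V/def2-TZVP on geometries from B3LYP-D3(BJ)/def2-SVP in the gas phase wherever nothing else is named, with each barrier counted from the complex of the two partners. Splitting the two molecules apart in their saddle-point shapes, the analysis charges 48.9 kcal/mol of electronic energy to distort partner A into its transition-state shape at B3LYP-D3(BJ)/def2-SVP in the gas phase. The imine needs 4.0 kcal/mol of electronic energy to distort partner B into its transition-state shape at B3LYP-D3(BJ)/def2-SVP in the gas phase. What the two get back from each other is an electronic interaction energy of -7.1 kcal/mol between the two distorted partners at the transition state at B3LYP-D3(BJ)/def2-SVP in the gas phase. The climb itself comes out as a barrier in electronic energy above the complex of the two partners at ωB97M-V/def2-TZVP//B3LYP-D3(BJ)/def2-SVP in the gas phase that comes to 53.2 kcal/mol. The blind forecast of 45.0 kcal/mol for the barrier in electronic energy above the complex of the two partners at ωB97M-V/def2-TZVP//B3LYP-D3(BJ)/def2-SVP in the gas phase was 8.2 kcal/mol too low.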